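In `F[C:6]([CH:2]=[CH2:1])=[CH2:7].c1ccc([C:9](c2ccccc2)=[S:4])cc1>>F[C:6]1=[CH:2][CH2:1][C:9](c2ccccc2)(c2ccccc2)[S:4][CH2:7]1`, the two ends of the diene, C1 and C7, are both plain methylene carbons; a fluorine atom sits on C6, the inner carbon bonded to C7, and C2, the inner carbon bonded to C1, carries a hydrogen. The step drawn here, read from left to right, is a hetero-Diels-Alder reaction of a diene with a thiocarbonyl compound. The other molecule, `[S:4]=[C:9](c1ccccc1)c1ccccc1`, is thiobenzophenone: its C9 carries two phenyl rings and a double bond to the sulfur atom S4. Two bonds form: C1-C9, between the methylene end beside C2 and the thiocarbonyl carbon, and C7-S4, between the methylene end beside the fluorine-bearing C6 and the sulfur. Within the diene, C1-C2 drops to a single bond, C6-C7 drops to a single bond, and C2-C6 rises to a double bond. In the partner, C9-S4 drops to a single bond. What is new in the product is a six-membered ring with one sulfur atom in it. C9 is now a saturated carbon bearing S4, C1 and the two phenyl rings; S4 is a ring sulfide sulfur bonded to C9 and C7; C1 and C7 are ring methylene groups. Counted from the separated molecules: electronic energies, gas phase, geometries from B3LYP-D3(BJ)/def2-SVP throughout. At B3LYP-D3(BJ)/def2-SVP this step's barrier is 11.1 kcal/mol, at ωB97M-V/def2-TZVP 17.6 kcal/mol: a move by +6.5 kcal/mol. Computed alike, 148 steps of its class show a median move of +6.1 kcal/mol; between +3.9 kcal/mol and +7.2 kcal/mol fall eight of ten moves: this step lies inside that span. For a next step computed alike, put the ωB97M-V/def2-TZVP barrier at the B3LYP-D3(BJ)/def2-SVP barrier plus the class's median, allowance 2.2 kcal/mol: in the class itself that held for eight of ten or more of the steps. If nothing is added, this step's barrier at B3LYP-D3(BJ)/def2-SVP is 6.5 kcal/mol off the one at ωB97M-V/def2-TZVP; the sum comes to 17.2 kcal/mol with the median, 0.4 kcal/mol away: within the allowance. The 148 steps counted include this step.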